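The bonds to be made and broken in `F[Si:6](F)(F)[CH2:2]/[CH:4]=[CH:1]/c1cccnc1>>F[Si:6](F)(F)[C@@H:1](c1cccnc1)[CH:4]=[CH2:2]` are two: Si6-C1 forms and Si6-C2 breaks, as the silicon moves from one end of a three-carbon chain to the other. The reactant is an allylsilane. Si6 bears three fluorines and, as its fourth substituent, the methylene carbon C2. C2 is bonded to C4, a carbon that carries one hydrogen, and C4 is joined to C1 by a double bond, drawn with C2 and the ring on opposite sides. C1 carries one hydrogen and a pyridine ring, attached through a ring carbon that is separated from the ring nitrogen by one further carbon. Along the chain, C2-C4 rises to a double bond and C4-C1 drops to a single bond. In the product, C1 bears the trifluorosilyl group, the pyridine ring, one hydrogen and C4, and is a stereocentre; C2 is now the methylene end of a terminal vinyl group.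

Of this reaction's class 34 reactions are computed by us and summarised on a card (the numbers of one class's reactions, counted together); each is, as drawn, a 1,3-silyl shift of an allylsilane; they all start from an allylsilane with an (E) group at position 3 and three fluorines on silicon. At ωB97M-V/def2-TZVP//B3LYP-D3(BJ)/def2-SVP in the gas phase, all energies are electronic; a barrier counts from the minimum at the reactant end of the path. On the card the middle eight tenths of the barriers run from 44.6 kcal/mol to 50.2 kcal/mol, around a median of 47.0 kcal/mol. Estimating each member by the median of all the others gives a mean absolute error of 1.5 kcal/mol, and 71% of the members come out within two kcal/mol. Left out in its turn, this reaction is given 47.0 kcal/mol. The calculation on this reaction itself puts the barrier at 47.5 kcal/mol. That lies inside the span of the card's middle eight tenths. The estimate stands 0.5 kcal/mol too low, which is smaller than the 1.5 kcal/mol that the card errs by on the mean. At the saddle point, Si6-C1: between 2.14 Å and 2.20 Å in eight of ten of the card's reactions, 2.18 Å by the card's estimate, 2.18 Å in the calculation; Si6-C2: between 2.15 Å and 2.23 Å in eight of ten of the card's reactions, 2.21 Å by the card's estimate, 2.23 Å in the calculation.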